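Problem: for the rearrangement `[H]/N=[C:8](\C)[C@@H:7](O)[CH:9]=[C:3]=O>>[H]/N=[C:8](\C)[C:3](=O)/[CH:9]=[CH:7]\O`, how high is the barrier and what is the reaction energy? The convention of the answer is this: the level is B3LYP-D3/TZVP in the gas phase and the energies are given in electronic energy, unless something else is named; a barrier is counted from the reactant as the data set optimised it on its own. The RGD1 data set gives the energies, at B3LYP-D3/TZVP; ours, on the set's geometries, are the bond orders and charges, at B3LYP-D3(BJ)/def2-SVP; the set assigned the saddle point to this reaction with a trained classifier, and it reports no path followed from it at a DFT level. The data set lists this step in the opposite direction: the side told here as the reactant is the one that it lists as the product, and the barrier told here is counted from the data set's own energies of the saddle point and of that side.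

Solution. The structures come first. In the reactant `[H]/N=[C:8](\C)[C@@H:7](O)[CH:9]=[C:3]=O`, C7 is a carbon with four different neighbours: the hydroxyl group, a hydrogen, the imine carbon C8 and the carbon C9. C9 is doubly bonded to C3, and C3 is doubly bonded to oxygen, so C9, C3 and the oxygen make up a ketene unit. C8 carries a methyl group and the imine nitrogen. In the product `[H]/N=[C:8](\C)[C:3](=O)/[CH:9]=[CH:7]\O`, C8 with its methyl group and its nitrogen is attached to C3, which is now a ketone carbon, and C7 with its hydroxyl group is one end of a carbon-carbon double bond. Setting the two pictures side by side gives the list of changes. C8-C7 breaks. C3-C8 forms. C3-C9 drops to a single bond. C7-C9 rises to a double bond. The whole imine-bearing group changes its place from one end of the three-carbon chain C7, C9, C3 to the other end, and no atom leaves the molecule. The four reacting atoms C8, C7, C9 and C3 form a ring of four atoms at the transition state.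

What does a solver have to settle? How stretched the two changing single bonds are at the saddle point, and how much the four-membered arrangement costs. The forecaster reasoned that the ketene carbon is strongly electrophilic and would welcome the incoming carbon even at long range. It reasoned that the lone pair of the imine nitrogen could assist the migrating carbon, and that the hydroxyl oxygen would support the bond that is lost. The forecaster concluded that the shift should be easier than a plain hydrocarbon shift of the same type, though it expected a four-centre rearrangement to keep a cost of its own. The forecaster assumed a product much lower in energy than the reactant, so it expected an early saddle point. The breaking bond should then be only moderately stretched, and the forming bond should still be long, the longer of the two.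

Now the geometry. For the saddle point the calculation gives lengths of 2.06 Å for C8-C7 and 1.91 Å for C3-C8 at the transition state. On the bond that breaks: the forecast of 2.05 Å for C8-C7 is 0.01 Å shorter than the calculated value and counts as a hit. On the bond that forms: the forecast of 2.15 Å for C3-C8 is 0.24 Å longer than the calculated value.

The distances leave open how much bonding is present in each contact. For that question, by bond order is meant the Wiberg bond order in the IAO basis, by charge the IAO charge, at B3LYP-D3(BJ)/def2-SVP on the data set's geometries. The calculation gives C8-C7 with a bond order of 0.38 at the transition state and C3-C8 with a bond order of 0.46. The two bonds of the chain appear as C3-C9 with a bond order of 1.46 and C7-C9 with a bond order of 1.17. On how far each has come: C8-C7 has made 61% of its change in bond order, and C3-C8 has made 48% of its change in bond order. On the position of the saddle point: the two forming and breaking bonds have made 54% of their change in bond order on average, and this is a central transition state.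

Next the energies. For the climb the calculation gives a barrier in electronic energy at B3LYP-D3/TZVP in the gas phase (above the reactant as the data set optimised it on its own) that comes to 55.3 kcal/mol. On the height of the barrier: the blind forecast of 32.0 kcal/mol for the barrier in electronic energy at B3LYP-D3/TZVP in the gas phase (above the reactant as the data set optimised it on its own) lies 23.3 kcal/mol under the calculated value. Between the two sides the calculation gives a -20.5 kcal/mol reaction energy in electronic energy at B3LYP-D3/TZVP in the gas phase (between the molecules of the two sides, each as the data set optimised it on its own). For the way back it gives a 75.8 kcal/mol reverse barrier in electronic energy at B3LYP-D3/TZVP in the gas phase (above the product as the data set optimised it on its own).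

Answer: a barrier of 55.3 kcal/mol in electronic energy at B3LYP-D3/TZVP in the gas phase (above the reactant as the data set optimised it on its own); a reaction energy of -20.5 kcal/mol in electronic energy at B3LYP-D3/TZVP in the gas phase (between the molecules of the two sides, each as the data set optimised it on its own).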